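`CO[B:2](OC)[CH2:9]/[CH:1]=[CH:7]/c1ccc(Br)cc1`

A: Read the drawing first. Boron B2 carries two methoxy groups and sits on the methylene carbon C9. C9 is joined to C1, C1 is double-bonded to C7, and C7 bears a bromophenyl ring. As drawn: `CO[B:2](OC)[CH2:9]/[CH:1]=[CH:7]/c1ccc(Br)cc1>>CO[B:2](OC)[C@H:7](c1ccc(Br)cc1)[CH:1]=[CH2:9]`.

A: As drawn, from left to right, this step is a 1,3-borotropic shift of an allylboron compound.

B: Which bonds are involved?

A: B2-C7 forms and B2-C9 breaks. C9-C1 rises to a double bond, and C1-C7 drops to a single bond. C7 then carries both boron and the ring.

B: What would one expect from the structures alone?

A: The forecaster reasoned that nothing would have to leave and no ionic intermediate would be needed. It concluded that the shift should be a single passage over one transition state.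

B: And the height?

A: The forecaster thought the methoxy groups would donate lone pairs to boron and push the barrier up. It also expected a cost from losing the conjugation of the ring with the double bond.

B: Where would the transition state sit?

A: The forecaster judged that the step should be somewhat uphill, so the transition state should be central.

B: And the timing of the two bonds?

A: The forecaster pictured the allyl system delocalizing smoothly during the shift, so the two bond changes should run together.

B: Then follow the path.

A: The level is B3LYP-D3(BJ)/def2-SVP in the gas phase and the energies are given in electronic energy, unless something else is named; a barrier is counted from the minimum at the reactant end of the path. By bond order is meant the Wiberg bond order in the IAO basis. Watch B2 with its two carbons: 3% into the stretch of the path in which the bonds change, the electronic energy at B3LYP-D3(BJ)/def2-SVP in the gas phase stands at 17.9 kcal/mol above the minimum at the reactant end of the path; B2-C7 is 2.49 Å long (bond order 0.08), B2-C9 is 1.61 Å long (0.88).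

B: Where does the transition state lie?

A: The transition state comes at 43% of the stretch of the path in which the bonds change. The blind forecast that the transition state would be central holds: judged by how far the bond changes have come, the transition state is central.

B: What do B2-C7 and B2-C9 look like at that point?

A: 43% into the stretch of the path in which the bonds change, the electronic energy at B3LYP-D3(BJ)/def2-SVP in the gas phase stands at 42.8 kcal/mol above the minimum at the reactant end of the path; B2-C7 is 1.89 Å long (bond order 0.47), B2-C9 is 1.99 Å long (0.41). The point at 43% of that stretch is not the path's end: its energy stands 37.5 kcal/mol above the minimum at the product end of the path. Next comes a reaction energy in electronic energy between the minima at the two ends of the path at B3LYP-D3(BJ)/def2-SVP in the gas phase that comes to 5.3 kcal/mol.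

B: How high is the barrier, then?

A: The climb comes out as a 42.8 kcal/mol barrier in electronic energy above the minimum at the reactant end of the path at B3LYP-D3(BJ)/def2-SVP in the gas phase. Beside it stands a 41.6 kcal/mol barrier in electronic energy above the minimum at the reactant end of the path at ωB97M-V/def2-TZVP//B3LYP-D3(BJ)/def2-SVP in the gas phase. The blind forecast of 31.0 kcal/mol for the barrier in electronic energy above the minimum at the reactant end of the path at B3LYP-D3(BJ)/def2-SVP in the gas phase was 11.8 kcal/mol too low.

B: Do the two bonds change together or one after the other?

A: B2-C7 is half changed at 43% of the stretch of the path in which the bonds change, and B2-C9 is half changed at 39% of that stretch. The blind forecast that the two bonds would change together along the path is left without a verdict here.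

B: And the shape of the whole path?

A: The forecast that the path would run in one stage holds: the path has a single stage.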